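`N#CC[N:5]=[N+:3]=[N-:8].c1cncc([C:9]#[CH:6])c1`

The bonds that have to be made are N5-C6 and N8-C9, in the reaction `N#CC[N:5]=[N+:3]=[N-:8].c1cncc([C:9]#[CH:6])c1>>N#CC[n:5]1[n:3][n:8][c:9](-c2cccnc2)[cH:6]1`. No bond has to break as drawn; N3-N8 and C6-C9 stay as ring bonds. The azide chain runs N5, N3, N8, with N5 on the methylene that carries the cyano group. The alkyne consists of C9 and C6: C9 bears the pyridine ring and C6 bears a hydrogen. The product has a five-membered ring with three nitrogens in a row. The step drawn here, read from left to right, is a 1,3-dipolar cycloaddition of an azide to an alkyne.

What has to be known before anyone quotes a barrier for this step? From which starting point is it counted? On which level of theory is it evaluated? Does the answer move when either choice moves? Each of these questions needs a number, and each number needs a stated convention. Barriers are counted from the separated molecules; unless something else is named they are given in electronic energy, in the gas phase, at ωB97M-V/def2-TZVP//B3LYP-D3(BJ)/def2-SVP.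

The step carries a 19.6 kcal/mol barrier in electronic energy above the separated molecules at ωB97M-V/def2-TZVP//B3LYP-D3(BJ)/def2-SVP in the gas phase. Is that the one height of this climb, or one height among several? The two molecules also form a complex, and that minimum at the reactant end of the path offers a zero of its own. From that complex, the same saddle point has a 24.0 kcal/mol barrier in electronic energy above the complex of the two partners at ωB97M-V/def2-TZVP//B3LYP-D3(BJ)/def2-SVP in the gas phase. How far apart do the two zeros lie? Counted from the complex of the two partners the barrier in electronic energy at B3LYP-D3(BJ)/def2-SVP in the gas phase is 5.9 kcal/mol higher than counted from the separated molecules. The depth of the complex is no sharp number here: in a double-zeta basis close partners borrow each other's basis functions, and that lowers both the complex and the transition state by a few kcal/mol against the separated molecules.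

Now keep the geometries fixed and return to the separated molecules as the zero. What happens to the count when only the method of evaluating the energy changes? The barrier in electronic energy above the separated molecules in the gas phase, always with the saddle point and the minima on both sides as optimised at B3LYP-D3(BJ)/def2-SVP, comes to 13.9 kcal/mol at B3LYP-D3(BJ)/def2-SVP, 18.3 kcal/mol at B3LYP/6-31G(d), 19.5 kcal/mol at ωB97X-D/6-311+G(d,p), 17.9 kcal/mol at ωB97X-D/def2-SVP and 19.6 kcal/mol at ωB97M-V/def2-TZVP. What does each change amount to, taken one at a time against the level on which the geometries were made? Taken in turn, in electronic energy in the gas phase, the change from B3LYP-D3(BJ)/def2-SVP to B3LYP/6-31G(d)//B3LYP-D3(BJ)/def2-SVP raises the barrier, counted from the separated molecules, by 4.5 kcal/mol. Next in the row, in electronic energy in the gas phase, the change from B3LYP-D3(BJ)/def2-SVP to ωB97X-D/def2-SVP//B3LYP-D3(BJ)/def2-SVP raises the barrier, counted from the separated molecules, by 4.0 kcal/mol. Third, in electronic energy in the gas phase, the change from B3LYP-D3(BJ)/def2-SVP to ωB97X-D/6-311+G(d,p)//B3LYP-D3(BJ)/def2-SVP raises the barrier, counted from the separated molecules, by 5.6 kcal/mol.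

One question remains open: where does the step lead once N5-C6 and N8-C9 are both in place? The path ends with a reaction energy of -69.7 kcal/mol in electronic energy between the minima at the two ends of the path at ωB97M-V/def2-TZVP//B3LYP-D3(BJ)/def2-SVP in the gas phase. The calculation also has a reaction energy of -69.0 kcal/mol in electronic energy between the minima at the two ends of the path at B3LYP-D3(BJ)/def2-SVP in the gas phase.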